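`c1ccc([N-:9][N+:3]#[CH:8])cc1.FC(F)(F)[N:2]=[CH2:7]`

One group is swapped and nothing else: the group on N2 is trifluoromethyl in `C=NC(F)(F)F` and cyanomethyl in `C=NCC#N`, a methylene carrying a cyano group. Both partners meet the same molecule, `C#[N+][N-]c1ccccc1`, and the trifluoromethyl case is drawn here with its atoms numbered: `c1ccc([N-:9][N+:3]#[CH:8])cc1.FC(F)(F)[N:2]=[CH2:7]>>FC(F)(F)[N:2]1[CH:8]=[N:3][N:9](c2ccccc2)[CH2:7]1`. Reading the drawing, two bonds form: C8-N2 and N9-C7. A five-membered ring closes, N2-C7 drops to a single bond, and C8-N3, drawn triple, is double in the product. The swapped group therefore stands directly on N2, an atom that gains a bond.

What does the group on N2 do to the barrier? And what does it do to each of the two new bonds at the transition state?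

For the energies, the level is ωB97M-V/def2-TZVP//B3LYP-D3(BJ)/def2-SVP in the gas phase and the energies are given in electronic energy, unless something else is named; a barrier is counted from the separated molecules. In the calculation, going from the trifluoromethyl member to the cyanomethyl member raises the barrier in electronic energy above the separated molecules at ωB97M-V/def2-TZVP//B3LYP-D3(BJ)/def2-SVP in the gas phase by 3.7 kcal/mol, from 1.6 kcal/mol to 5.3 kcal/mol.

Now the transition states, where bond orders are Wiberg bond orders in the IAO basis, at B3LYP-D3(BJ)/def2-SVP. Where on the path does each one stand? Here the transition state is early in both members.

The changed group sits on N2. The bond to ask about next is C8-N2, the new bond at that atom. On this bond and on the mean of the two forming bonds, the two members are about the same in the mean share of their change in bond order that the two forming bonds have made and the share of its change in bond order that C8-N2 has made, all at the transition state.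

The other new bond, N9-C7, forms at C7, the carbon next to N2, and joins it to the nitrogen bearing the phenyl ring. How far has it come? At this bond, the share of its change in bond order that N9-C7 has made at the transition state of the cyanomethyl member, 19%, is smaller than that at the transition state of the trifluoromethyl member, 25%.

How do the two new bonds stand against each other in the trifluoromethyl case? The optimised structure answers plainly: at the transition state of the trifluoromethyl member, N9-C7 and C8-N2 are about equally far along.

How evenly do the bonds change in each reaction? For that measure, the synchronicity at the transition state of the trifluoromethyl member, 0.93, is larger than that at the transition state of the cyanomethyl member, 0.87.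

Where does each step end, once the ring is closed? For the two products, the reaction energy in electronic energy between the separate, relaxed molecules of the two sides at ωB97M-V/def2-TZVP//B3LYP-D3(BJ)/def2-SVP in the gas phase for the cyanomethyl member, -62.6 kcal/mol, is higher than that for the trifluoromethyl member, -64.8 kcal/mol.

One more pair of barriers remains, taken at the level of the geometries: the barrier in electronic energy above the separated molecules at B3LYP-D3(BJ)/def2-SVP in the gas phase for the trifluoromethyl member, -1.1 kcal/mol, is lower than that for the cyanomethyl member, 1.2 kcal/mol.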